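Which way round does `[N-]=[N+]=O` add across the ring double bond of `CC(C)(C)C1=CCCC1`?

Does the oxygen end or the terminal nitrogen end of the chain land on the carbon that carries the tert-butyl group? Let us number the atoms and go through it slowly. The three-atom chain is `[N-:4]=[N+:8]=[O:2]`: N4 sits at one end with the formal negative charge, N8 in the middle with the formal positive charge, and O2 at the other end. The alkene is `CC(C)(C)[C:5]1=[CH:3]CCC1`, a ring of five carbons in which C5 carries the tert-butyl group and C3 carries a hydrogen, with the double bond between these two atoms. Each end of the chain needs a carbon, and there are two ways to pair them.

One pairing runs `[N-:4]=[N+:8]=[O:2].CC(C)(C)[C:5]1=[CH:3]CCC1>>CC(C)(C)[C@:5]12CCC[C@H:3]1[N:4]=[N:8][O:2]2`. O2-C5 forms and N4-C3 forms; this is the tert-butyl-bearing carbon at oxygen path. The other pairing runs `[N-:4]=[N+:8]=[O:2].CC(C)(C)[C:5]1=[CH:3]CCC1>>CC(C)(C)[C@:5]12CCC[C@H:3]1[O:2][N:8]=[N:4]2`. O2-C3 forms and N4-C5 forms; this is the tert-butyl-bearing carbon at nitrogen path. In each product the atoms O2, N8, N4, C3 and C5 make a new ring of five, fused to the carbon ring. As drawn on either side, C5-C3 drops to a single bond and O2-N8 drops to a single bond. So the two products differ in which end of the chain sits on which carbon.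

That leaves three things open. How far have the new bonds come at each transition state? What barrier does each path have? And how do the two reaction energies stand beside each other?

Take the tert-butyl-bearing carbon at oxygen path. At the transition state the reacting atoms form a ring of five atoms, on this path and on the other. The optimised saddle point has 2.20 Å for O2-C5 and 2.03 Å for N4-C3 at the transition state of the tert-butyl-bearing carbon at oxygen path. To follow the progress of each bond we need bond orders, and the bond orders are of Wiberg's kind, in the IAO basis, at B3LYP-D3(BJ)/def2-SVP. O2-C5 has covered 29% of the way to its product bond order at the transition state of the tert-butyl-bearing carbon at oxygen path, and N4-C3 has covered 43% of the way to its product bond order.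

Now the same look at the tert-butyl-bearing carbon at nitrogen path. Its saddle point has 2.11 Å for O2-C3 and 2.07 Å for N4-C5 at the transition state of the tert-butyl-bearing carbon at nitrogen path. O2-C3 has covered 34% of the way to its product bond order, and N4-C5 has covered 41% of the way to its product bond order. Where do these two saddle points lie along their paths? The transition state is early in both paths.

Next come the heights. For the energies, unless something else is named, an energy here is an electronic energy at ωB97M-V/def2-TZVP on geometries from B3LYP-D3(BJ)/def2-SVP in the gas phase and a barrier is counted from the separated molecules. Setting the two saddle points side by side, from the tert-butyl-bearing carbon at nitrogen path to the tert-butyl-bearing carbon at oxygen path the barrier in electronic energy above the separated molecules at ωB97M-V/def2-TZVP//B3LYP-D3(BJ)/def2-SVP in the gas phase goes down by 1.7 kcal/mol, from 27.0 kcal/mol to 25.3 kcal/mol. On your question, then, the tert-butyl-bearing carbon at oxygen path is favoured over the tert-butyl-bearing carbon at nitrogen path, of the paths computed.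

What about the two products, the rings we drew at the start? The reaction energy in electronic energy between the separate, relaxed molecules of the two sides at ωB97M-V/def2-TZVP//B3LYP-D3(BJ)/def2-SVP in the gas phase on the tert-butyl-bearing carbon at nitrogen path, -17.5 kcal/mol, and that on the tert-butyl-bearing carbon at oxygen path, -18.2 kcal/mol, are about the same. Finally, hold beside the gap in barriers the pair from the geometry calculation: the barrier in electronic energy above the separated molecules at B3LYP-D3(BJ)/def2-SVP in the gas phase on the tert-butyl-bearing carbon at nitrogen path, 21.3 kcal/mol, is higher than that on the tert-butyl-bearing carbon at oxygen path, 19.5 kcal/mol.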